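As drawn, the reactant `FC(F)(F)/[CH:7]=[CH:1]/[CH2:4][B:9]1OCCO1` carries a trifluoromethyl group on C7 and a boron atom, B9, on the methylene carbon C4. Between these two carbons stands C1, which bears one hydrogen and is joined to C7 by a double bond and to C4 by a single bond. C7 also bears one hydrogen, and the trifluoromethyl group and C4 lie trans across the C1-C7 double bond. Boron has three neighbours: C4 and two oxygen atoms. Those two oxygens are linked to each other through a two-carbon bridge, and this closes a five-membered ring of boron, two oxygens and two methylene carbons. The reaction as drawn is `FC(F)(F)/[CH:7]=[CH:1]/[CH2:4][B:9]1OCCO1>>FC(F)(F)[C@H:7]([CH:1]=[CH2:4])[B:9]1OCCO1`. As drawn, from left to right, this step is a 1,3-borotropic shift of an allylboron compound. Reactant and product are isomers: they hold the same atoms, joined differently. Boron changes its carbon partner from C4 to C7, at the other end of the three-carbon chain: the new bond B9-C7 forms and B9-C4 breaks. Within the chain, C4-C1 rises to a double bond and C1-C7 drops to a single bond. The oxygens and the bridge carbons of the ring take no part in these changes as drawn, and the trifluoromethyl group remains on C7. In the product `FC(F)(F)[C@H:7]([CH:1]=[CH2:4])[B:9]1OCCO1`, C7 now bears boron, the trifluoromethyl group, one hydrogen and C1, and it is a stereocentre, drawn in one configuration. C4 is now the methylene end of a terminal vinyl group, with C1 as its inner carbon. Gas phase, electronic energies, barriers from the reactant at its lowest located minimum; the geometries come from B3LYP-D3(BJ)/def2-SVP. This step's barrier reads 42.1 kcal/mol at B3LYP-D3(BJ)/def2-SVP and 45.5 kcal/mol at B3LYP-D3(BJ)/def2-TZVP, a move by +3.4 kcal/mol. For that change the class's median is +2.1 kcal/mol over 131 steps computed alike; eight of ten lie between +1.6 kcal/mol and +3.0 kcal/mol; this step lies over the upper end of that span. Add the class's median to a barrier at B3LYP-D3(BJ)/def2-SVP: in eight of ten or more of these steps the sum lay within 0.9 kcal/mol of the barrier at B3LYP-D3(BJ)/def2-TZVP; on a next step of the class allow for as much. For this step the sum did not come within the allowance: 44.2 kcal/mol, 1.3 kcal/mol from its barrier at B3LYP-D3(BJ)/def2-TZVP; with nothing added the two barriers lie 3.4 kcal/mol apart; this step is one of the 131 steps counted.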